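Look first at what sits at the two ends of the chain, drawn here once with each set of labels: `C=C/[CH:5]=[CH:4]\[CH:9]=[CH:7]/[C:1](C)=[O:6]` and `CC(=O)/[CH:7]=[CH:9]\[CH:4]=[CH:5]/[CH:8]=[CH2:11]`. The carbonyl carbon C1 holds a methyl group and a double bond to O6, and C7, next to it, carries this acetyl group. At the far end C5 carries the vinyl group, with C8 joined to the methylene end C11. Between C7 and C5 the chain runs through C9 and C4. The molecule holds four double bonds in a row, three between carbons and one to oxygen, and either end of that row can reach round to close a ring.

Path 1 is `CC(=O)/[CH:7]=[CH:9]\[CH:4]=[CH:5]/[CH:8]=[CH2:11]>>CC(=O)[C@H:7]1[CH2:11][CH:8]=[CH:5][CH:4]=[CH:9]1`. The new bond is C11-C7, and the methylene end closes onto the carbon that bears the acetyl group. C8-C5 and C4-C9 rise to double bonds, and C11-C8, C5-C4 and C9-C7 drop to single bonds. The acetyl group stays on the ring of `CC(=O)[C@@H]1C=CC=CC1`.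

Path 2 is `C=C/[CH:5]=[CH:4]\[CH:9]=[CH:7]/[C:1](C)=[O:6]>>C=C[C@H:5]1[CH:4]=[CH:9][CH:7]=[C:1](C)[O:6]1`. Here the new bond is C5-O6, and the carbonyl oxygen closes onto the carbon that bears the vinyl group. C4-C9 and C7-C1 rise to double bonds, and C5-C4, C9-C7 and C1-O6 drop to single bonds. The vinyl and methyl groups stay on the ring of `C=C[C@H]1C=CC=C(C)O1`. Both products as drawn hold a six-membered ring, one all carbon and the other with one oxygen.

From these structures the forecaster reasoned that an all-carbon closure would need the chain to distort before its two ends interact well. It reasoned that the oxygen end would engage at longer range. The forecaster mistakenly thought that the vinyl group on C5 would stay conjugated with the ring diene, though in the product the saturated C5 separates the two, and so it expected that little conjugation would be lost on the way up. It judged that the methyl on C1 and the acetyl group in path 1 would change nothing in this. The forecaster expected that path 2 would have the lower barrier, and it guessed how wide the gap would be.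

Energies are given in electronic energy at ωB97M-V/def2-TZVP//B3LYP-D3(BJ)/def2-SVP in the gas phase, unless something else is named, and a barrier is counted from the reactant at its lowest located minimum. On the order of the two barriers, the blind forecast that path 2 would have the lower barrier holds: the barrier in electronic energy above the reactant at its lowest located minimum at ωB97M-V/def2-TZVP//B3LYP-D3(BJ)/def2-SVP in the gas phase on path 2, 24.1 kcal/mol, is lower than that on path 1, 30.1 kcal/mol. The blind forecast of 6.0 kcal/mol for the gap by which path 2 would lie below the other, both barriers taken in electronic energy above the reactant at its lowest located minimum at ωB97M-V/def2-TZVP//B3LYP-D3(BJ)/def2-SVP in the gas phase, came out exactly right, which counts as a hit. Path 2 is favoured over path 1, of the paths computed: the barrier in electronic energy above the reactant at its lowest located minimum at ωB97M-V/def2-TZVP//B3LYP-D3(BJ)/def2-SVP in the gas phase of path 2 lies 6.0 kcal/mol below that of path 1.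

The next question is what each transition state looks like. The charges are IAO charges and the bond orders are of Wiberg's kind, in the IAO basis, at B3LYP-D3(BJ)/def2-SVP. The transition state of path 1 is early, and the transition state of path 2 is central. At the two ends of its new bond, path 1 shows C11 with a charge of -0.25 e at the transition state of path 1 and C7 with a charge of -0.18 e. At the two ends of its new bond, path 2 shows C5 with a charge of 0.04 e at the transition state of path 2 and O6 with a charge of -0.40 e.

Turning to the two ring products, the reaction energy in electronic energy between the separate, relaxed molecules of the two sides at ωB97M-V/def2-TZVP//B3LYP-D3(BJ)/def2-SVP in the gas phase on path 1, -18.4 kcal/mol, is lower than that on path 2, 0.1 kcal/mol. For the method that supplied the geometries, the barrier in electronic energy above the reactant at its lowest located minimum at B3LYP-D3(BJ)/def2-SVP in the gas phase on path 1, 29.9 kcal/mol, is higher than that on path 2, 24.5 kcal/mol.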